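Start with what sits where on the drawing. In `COC(=O)[c:10]1[n:2][n:8][cH:7][n:5][n:4]1` the six-membered ring holds four nitrogen atoms and two carbon atoms, C10 and C7, set opposite each other. C10 carries the methyl ester and has N2 and N4 as neighbours. C7 carries a hydrogen and has N8 and N5 as neighbours. In `[CH:3]#[C:6]c1cccnc1` the two ends of the alkyne differ: C3 is the terminal carbon with its hydrogen, and C6 carries the pyridine ring.

The reaction as drawn is `COC(=O)[c:10]1[n:2][n:8][cH:7][n:5][n:4]1.c1cncc([C:6]#[CH:3])c1>>COC(=O)[C@@:10]12[N:2]=[N:8][C@@H:7]([N:5]=[N:4]1)[CH:3]=[C:6]2c1cccnc1`.

The step drawn here, read from left to right, is a Diels-Alder reaction of an azine with an alkyne.

Two bonds form, C10-C6 and C7-C3. In the drawn product N2-N8 and N4-N5 each rises to a double bond, and C6-C3 is drawn as a double bond. C10 keeps its ester and C6 keeps its pyridine ring, so the two groups sit on neighbouring atoms in the product.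

The forecaster reasoned that the terminal carbon C3 would be the better donor end of the alkyne and easier to reach than C6. It expected C6 to meet the ester-bearing C10 less easily. The forecaster concluded that C7-C3 would change before C10-C6. It expected both bonds to finish on the same slope through one transition state and no intermediate. The forecaster thought the step would be strongly exothermic, and it concluded that the transition state would be early. The forecaster judged that the ester should make the ring reactive enough to offset an alkyne partner, and it guessed a figure for the barrier above the complex.

Now for the path itself. For what comes next, unless the sentence names something else, read every energy as electronic energy at B3LYP-D3(BJ)/def2-SVP in the gas phase and every barrier as measured from the complex of the two partners. By bond order is meant the Wiberg bond order in the IAO basis, by charge the IAO charge.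

In the calculation, look at the two forming bonds, C10-C6 and C7-C3: the point at 3% of the stretch of the path in which the bonds change has an electronic energy at B3LYP-D3(BJ)/def2-SVP in the gas phase of 9.9 kcal/mol above the complex of the two partners, with 2.79 Å for C10-C6 (bond order 0.04), 2.47 Å for C7-C3 (0.08).

Where does the transition state lie? The transition state lies at 34% of the stretch of the path in which the bonds change. As for its position, the blind forecast that the transition state would be early holds: at the transition state the two forming bonds stand, on average, at 29% of their change in bond order; under 40% counts as early and over 60% as late, so it is early; the per cent of the stretch measures something else, the place on the way.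

How high is that saddle point? The calculation has a barrier of 22.7 kcal/mol in electronic energy above the complex of the two partners at ωB97M-V/def2-TZVP//B3LYP-D3(BJ)/def2-SVP in the gas phase. The path itself comes with a barrier of 18.5 kcal/mol in electronic energy above the complex of the two partners at B3LYP-D3(BJ)/def2-SVP in the gas phase. The blind forecast of 18.0 kcal/mol for the barrier in electronic energy above the complex of the two partners at B3LYP-D3(BJ)/def2-SVP in the gas phase proved 0.5 kcal/mol too low, which counts as a hit.

Do C10-C6 and C7-C3 change together or one after the other? The blind forecast that C7-C3 would change before C10-C6 along the path holds: along the path C10-C6 lags behind C7-C3. C7-C3 has made half of its change by 38% of the stretch of the path in which the bonds change, and C10-C6 has made half of its change by 68% of that stretch. On the shape of the path: the blind forecast that the path would run in one stage holds: along the path the bonds change in one stage.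

Stay with C10-C6 and C7-C3 beyond the saddle point: the point at 49% of the stretch of the path in which the bonds change has an electronic energy at B3LYP-D3(BJ)/def2-SVP in the gas phase of 14.5 kcal/mol above the complex of the two partners, with 2.43 Å for C10-C6 (bond order 0.28), 1.74 Å for C7-C3 (0.72).

From the point at 49% of that stretch the energy has 43.6 kcal/mol yet to fall to the minimum at the product end of the path. The step as a whole has a reaction energy of -29.1 kcal/mol in electronic energy between the minima at the two ends of the path at B3LYP-D3(BJ)/def2-SVP in the gas phase.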